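`CO[C:7](=O)[CH-:1]S(C)(=O)=O.CO/[CH:8]=[CH:6]/C#N`

The forecaster's first thought went to the carbanion carbon C1 in `CO[C:7](=O)[CH-:1]S(C)(=O)=O.CO/[CH:8]=[CH:6]/C#N>>CO[C:7](=O)[C@H:1](S(C)(=O)=O)[C@H:8](OC)[CH:6]=C=[N-]`. As drawn, from left to right, this step is a conjugate addition to an unsaturated nitrile. Partner A is `CO[C:7](=O)[CH-:1]S(C)(=O)=O`, which bears C1 and C7, and partner B is `CO/[CH:8]=[CH:6]/C#N`, which bears C6 and C8. What does the drawing alone settle? C1 is joined to the ester carbon C7 and to a methyl sulfonyl group. C8 carries a methoxy group, and C6 carries a cyano group. C1-C8 forms, C8-C6 drops to a single bond, the bond from C6 to the nitrile carbon rises to a double bond, the carbon-nitrogen triple bond drops to a double bond, and the negative charge stands on nitrogen in the product.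

Everything else had to be reasoned. The forecaster reasoned that the two groups on C1 would share the negative charge and would leave a soft, sluggish anion. The forecaster judged partner B to be a poor acceptor. It thought the methoxy group on C8 would push electrons into the double bond and would raise the vacant orbital that C1 must enter. The forecaster assumed that the cyano group at the far end would be only a modest activator. It expected the charge in the product to sit on the nitrogen of a cumulated system, with the product anion less stabilised than the reactant anion. The forecaster concluded that the addition would be about level or uphill in electronic energy. It inferred that the transition state would be late, with much bond formation needed before the orbital of partner B was engaged. The forecaster guessed one value for the barrier and one for the C1-C8 distance at that point.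

What has to be known first? Is there one saddle point between the two sides, or several? The calculation locates a transition state with a single imaginary frequency of 457i cm-1, and the path has a single stage.

How far apart are the two carbons at that point? The path closes with a C1-C8 distance of 1.57 Å at the product end of the path. The optimised saddle point has a C1-C8 distance of 1.97 Å at the transition state. The forecast of 2.05 Å for C1-C8 turned out 0.08 Å too long, which counts as a hit.

Before any height can be judged, the terms have to be fixed: the level is B3LYP-D3(BJ)/def2-TZVP//B3LYP-D3(BJ)/ma-def2-SVP (with p functions on hydrogen) in a conductor-like polarizable continuum model of dimethyl sulfoxide, the energies are given in electronic energy and a barrier is counted from the separated molecules, unless something else is named; the geometries were optimised in that medium too. Which pair of frontier orbitals faces each other across the new bond? The molecule that bears C8 has the LUMO of partner B at -1.3 eV at B3LYP-D3(BJ)/ma-def2-SVP (with p functions on hydrogen), and the molecule that bears C1 has the HOMO of partner A at -5.7 eV at B3LYP-D3(BJ)/ma-def2-SVP (with p functions on hydrogen). The gap from the HOMO of partner B to the LUMO of partner A at B3LYP-D3(BJ)/ma-def2-SVP (with p functions on hydrogen), 7.2 eV, is larger than the gap from the HOMO of partner A to the LUMO of partner B at B3LYP-D3(BJ)/ma-def2-SVP (with p functions on hydrogen), 4.4 eV.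

How high, then, is the climb? A first figure from the geometry's own calculation is a barrier of 9.9 kcal/mol at B3LYP-D3(BJ)/ma-def2-SVP (with p functions on hydrogen) in a conductor-like polarizable continuum model of dimethyl sulfoxide, in electronic energy, above the separated molecules. The reference figure comes out as a barrier of 12.3 kcal/mol at B3LYP-D3(BJ)/def2-TZVP//B3LYP-D3(BJ)/ma-def2-SVP (with p functions on hydrogen) in a conductor-like polarizable continuum model of dimethyl sulfoxide, in electronic energy, above the separated molecules. The blind forecast of 19.0 kcal/mol for the barrier in electronic energy above the separated molecules at B3LYP-D3(BJ)/def2-TZVP//B3LYP-D3(BJ)/ma-def2-SVP (with p functions on hydrogen) in a conductor-like polarizable continuum model of dimethyl sulfoxide turned out 6.7 kcal/mol too high.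

Where do the two ends of the path stand against each other? The calculation returns a reaction energy of 1.9 kcal/mol at B3LYP-D3(BJ)/def2-TZVP//B3LYP-D3(BJ)/ma-def2-SVP (with p functions on hydrogen) in a conductor-like polarizable continuum model of dimethyl sulfoxide, in electronic energy, between the separate, relaxed molecules of the two sides.

What does reaching the saddle point cost each molecule, and what is paid back? The electronic distortion energy of partner A at B3LYP-D3(BJ)/ma-def2-SVP (with p functions on hydrogen) in a conductor-like polarizable continuum model of dimethyl sulfoxide, 6.5 kcal/mol, is smaller than that of partner B, 20.7 kcal/mol. Against those costs stands an electronic interaction energy of -17.4 kcal/mol between the two distorted partners at the transition state at B3LYP-D3(BJ)/ma-def2-SVP (with p functions on hydrogen) in a conductor-like polarizable continuum model of dimethyl sulfoxide.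

How much charge has moved, and how far have the bonds come? The measures have to be named first: the charges are IAO charges and the bond orders are of Wiberg's kind, in the IAO basis, at B3LYP-D3(BJ)/ma-def2-SVP (with p functions on hydrogen). Between the partners, partner A has given up 0.54 e of charge at the transition state. The attacking carbon C1 stands at -0.71 e on C1 at the reactant end of the path and -0.51 e on C1 at the transition state. The attacked carbon C8 stands at 0.15 e on C8 at the reactant end of the path and 0.14 e on C8 at the transition state.

Now the bonds themselves. The optimised structure has a bond order of 0.54 for C1-C8, a bond order of 1.25 for C8-C6 and a bond order of 1.07 for C7-C1. C1-C8 has made 58% of its change in bond order.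

As to the place of the saddle point on the path, the blind forecast that the transition state would be late does not hold: the transition state is central. On the same geometries the more reliable ωB97M-V/def2-TZVP gives this step a reaction energy of -2.2 kcal/mol. In electronic energy the step is therefore downhill, not uphill.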